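Two reactions are drawn, that of the 2-methoxyphenyl member, `COc1ccccc1S[C:5]([O:8][CH2:1][CH:6]=[CH2:7])=[S:3]>>COc1ccccc1S[C:5](=[O:8])[S:3][CH2:7][CH:6]=[CH2:1]`, and that of the 4-bromophenyl member, `Brc1ccc(S[C:5]([O:8][CH2:1][CH:6]=[CH2:7])=[S:3])cc1>>Brc1ccc(S[C:5](=[O:8])[S:3][CH2:7][CH:6]=[CH2:1])cc1`. Taken from left to right as drawn, each of the two reactions is a [3,3] rearrangement of an O-allylic thiono compound to the S-allylic thiolo compound, drawn as one step.

Both reactions share the same labelled atoms: C5 carries O8, S3 and an unlabelled sulfur, and C1, C6 and C7 make up a three-carbon chain. On the left-hand side of each reaction, that chain is attached through C1 to O8, and S3 is bonded to C5 alone. On the right-hand side of each, the chain is attached through C7 to S3, and O8 is bonded to C5 alone. The new bond is S3-C7, and O8-C1 is lost. C5-O8 rises to a double bond and S3-C5 drops to a single bond. C1-C6 rises to a double bond and C6-C7 drops to a single bond.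

The one group that is changed is the aryl group on the unlabelled sulfur. In the 2-methoxyphenyl member it is a benzene ring with a methoxy group on the ring carbon adjacent to the carbon bonded to that sulfur. In the 4-bromophenyl member it is a benzene ring with a bromine atom on the ring carbon opposite that carbon. On both sides of both reactions the aryl group is bonded to the unlabelled sulfur, and that sulfur is bonded to C5, an atom whose bonds change. The aryl group thus stands one atom away from C5, and the methoxy group and the bromine atom stand further off, on the ring.

The reaction energies compared are electronic ones, for the gas phase; lower means more negative or less positive, and a lower member is named only where the two differ by more than 1.0 kcal/mol; either member's reaction energy is a difference between the reactant and the product, each at its lowest located minimum: right-hand side less left-hand side; the same structures, those optimised at B3LYP-D3(BJ)/def2-SVP, are used at both levels. At B3LYP-D3(BJ)/def2-SVP the 2-methoxyphenyl member shows a reaction energy of -12.9 kcal/mol, the 4-bromophenyl member one of -12.0 kcal/mol: a difference of 0.9 kcal/mol, too close to call. The reaction energies at ωB97M-V/def2-TZVP are -14.4 kcal/mol (the 2-methoxyphenyl member) and -13.1 kcal/mol (the 4-bromophenyl member); the difference comes to 1.3 kcal/mol, and the lower value belongs to the 2-methoxyphenyl member. On paper, the 4-bromophenyl member's reaction forwards and the 2-methoxyphenyl member's backwards add up to an exchange, whose energy is the 4-bromophenyl member's reaction energy less the 2-methoxyphenyl member's. Putting ωB97M-V/def2-TZVP in place of B3LYP-D3(BJ)/def2-SVP shifts the 2-methoxyphenyl member's reaction energy by -1.5 kcal/mol and the 4-bromophenyl member's by -1.1 kcal/mol: the difference goes from +0.9 kcal/mol to +1.3 kcal/mol, a change of 0.4 kcal/mol. For this class the count runs over 155 pairs, which draw on 135 reactions: signs aside, the median is 1.5 kcal/mol for a reaction energy's shift and 0.4 kcal/mol for a difference's change, and 0.7 kcal/mol bounds the change in eight pairs out of ten; of 72 pairs with a lower member at B3LYP-D3(BJ)/def2-SVP, that member is still the lower at ωB97M-V/def2-TZVP in 58, the other one in none, and the call is too close in 14; the pairs counted for the class include this pair. For one more pair from the class, the difference at B3LYP-D3(BJ)/def2-SVP serves as the estimate at ωB97M-V/def2-TZVP, to within 0.7 kcal/mol eight times out of ten; the ranking is kept in 58 of 72 ranked pairs; one reaction energy alone shifts by 1.5 kcal/mol in the median, at least double the 0.4 kcal/mol of a difference; agreement between the two settings is counted; the accuracy of either level is a separate matter. Held against that rule, this pair's difference changes by 0.4 kcal/mol, within the rule's 0.7 kcal/mol; and a ranking is possible at ωB97M-V/def2-TZVP (the 2-methoxyphenyl member lower) but not at B3LYP-D3(BJ)/def2-SVP.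

How often such an estimate holds was counted on some computed cases of the class; for further cases it may hold less often.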